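How high is the barrier for this step, `OC(=O)[C@@H](C[C@H]1C([C@]([O-:6])([NH+:10]2CCCC2)OC)=NO[C@H]1C)N.[c:7]1(=[O:3])cccc[nH:2]1>>C1(=NO[C@@H](C)[C@H]1C[C@@H](N)C(=O)O)[C@]([N:10]1CCCC1)(OC)[OH:6].c1[n:2][c:7](ccc1)[OH:3]`, and how far have its two protons moved at the transition state?

Seeing these structures, the forecaster thought that nothing would screen the two opposite charges of the substrate, so those charges should be very costly. It reasoned that neutralising them should release far more energy than tautomerising the pyridone would cost. The forecaster concluded that the height of the barrier should be set by that driving force and by short contacts between the atoms that trade protons. The forecaster pictured the strongly basic alkoxide pulling H2 substantially from N2 in the reactants. It expected the transfer of H2 to be the further advanced of the two, since O6 should be far more basic and the ring anion should be well delocalised. The forecaster assumed an early transition state, so H2 should sit closer to N2 than to O6. It expected N2-H2 to be clearly stretched beyond its normal length. It expected O6-H2 to be long but within close contact.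

Now let us read the drawn structures ourselves. In the substrate, N10 carries H10 and a positive formal charge, while O6 carries a negative formal charge. Both atoms sit on one carbon, which also bears a methoxy group. In the pyridone, N2 carries H2, and O3 is doubly bonded to C7. Comparing the two sides of the drawing, you can count two bonds that form, O6-H2 and H10-O3, and two that break, N10-H10 and N2-H2. O3-C7 becomes single. Each molecule gives one proton and receives one.

As drawn, the step is a proton relay through 2-pyridone which converts a zwitterionic tetrahedral adduct into the neutral form.

OrbMol v2 (a neural network potential) produced the structures and energies.

Gas-phase electronic energy is meant, counted from the reactant-side minimum, unless noted; at the start of the path the molecules form one complex.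

Your question about the height comes now: the calculation finds a barrier of 4.3 kcal/mol. The blind forecast of 2.0 kcal/mol for the barrier was 2.3 kcal/mol too low. The step as a whole comes with a -1.2 kcal/mol reaction energy, from the first minimum to the last, where the products lie together as one complex. At this level, and from complex to complex, the step releases less energy than the forecaster expected. The path was traced from one starting conformer.

Your second question needs the geometry, so let us look at one proton at a time. In the reactants, the calculation places N10-H10 at 1.04 Å at the start of the path, with N2-H2 measuring 1.05 Å at the reactant end beside it. Now take H10. The optimised structure has an N10-H10 separation of 1.10 Å at the saddle and H10-O3 at 1.48 Å in the transition structure. The products have H10-O3 at 1.00 Å at the product end of the path and O6-H2 at 0.99 Å at the path's end.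

A second measure helps with the question of how far the protons have moved. Wiberg bond orders are those of GFN2-xTB. For H10, the calculation gives an N10-H10 bond order of 0.69 at the transition state and an H10-O3 bond order of 0.20. Around C7, the same structure has an O3-C7 bond order of 1.38.

Now for H2, the proton that N2 gives to O6. Its two bonds show an N2-H2 bond order of 0.36 and an O6-H2 bond order of 0.51. Turning to the bond that breaks, the computation yields an N2-H2 distance of 1.35 Å at the transition state. The forecast of 1.17 Å for N2-H2 proved 0.18 Å too short. For the bond that forms, the structure has O6-H2 at 1.15 Å at the saddle point. The forecast of 1.35 Å for O6-H2 lay 0.20 Å too long. The potential was fitted to ωB97M-V/def2-TZVPD. A fit to DFT on related steps lowered the energy of the saddle point by three tenths of a kcal/mol.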